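`C[C:9](=[CH:7][CH-:2][N+:5](c1ccc([N+](=O)[O-])cc1)=[CH2:3])[CH3:10]>>C[C:9](/[CH:7]=[CH:2]\[N:5](c1ccc([N+](=O)[O-])cc1)[CH3:3])=[CH2:10]`

`C[C:9](=[CH:7][CH-:2][N+:5](c1ccccc1Cl)=[CH2:3])[CH3:10]>>C[C:9](/[CH:7]=[CH:2]\[N:5](c1ccccc1Cl)[CH3:3])=[CH2:10]`

As drawn, from left to right, either reaction is a [1,6] shift of hydrogen from a methyl group, cis to the dipole on the far carbon of the vinyl group, to the methylene end of a vinyl azomethine ylide, giving an N-methyl-1-aminodiene.

The single change between the two structures is the aryl group on N5: a 4-nitrophenyl group in the 4-nitrophenyl member, a 2-chlorophenyl group in the 2-chlorophenyl member. In the 4-nitrophenyl member the nitro group stands on the ring carbon opposite the one bonded to N5; in the 2-chlorophenyl member the chlorine atom stands on a ring carbon adjacent to it. Each reactant is an overall neutral molecule with two formal charges in its ylide unit: N5 is positive and carries a double bond to the methylene carbon C3, and C2, also bonded to N5, is negative. From C2 the chain runs to C7, which is joined by a double bond to C9, and C9 carries two methyl groups, one of them C10. In both reactions H10-C10 breaks and H10-C3 forms. C10-C9 rises to a double bond, C9-C7 drops to a single bond, C7-C2 rises to a double bond and N5-C3 drops to a single bond. The aryl group stands on N5, one atom away from C3, the carbon that gains H10, and N5 keeps all three of its neighbours. Each product has C3 as a methyl group on N5, which still bears its aryl group; C9 carries a methyl group and the methylene end C10, and N5 and C9 stand cis across C7-C2.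

Both media use one set of geometries, optimised in the gas phase; both members' barriers are counted from the reactant at its lowest located minimum; every barrier below is an electronic energy at B3LYP-D3(BJ)/def2-SVP; at 1.0 kcal/mol or less a gap counts as too close to call.

In the gas phase the barrier is 3.6 kcal/mol for the 4-nitrophenyl member and 5.1 kcal/mol for the 2-chlorophenyl member; between the two lies a gap of 1.5 kcal/mol, the 4-nitrophenyl member being the lower.

For the 4-nitrophenyl member the barrier in a conductor-like polarizable continuum model of acetonitrile is 4.0 kcal/mol, for the 2-chlorophenyl member it is 5.9 kcal/mol; the 4-nitrophenyl member's is the lower by 1.9 kcal/mol.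

The change from the gas phase to the conductor-like model of acetonitrile moves the 4-nitrophenyl member's barrier by +0.4 kcal/mol and the 2-chlorophenyl member's by +0.8 kcal/mol; taken as the 2-chlorophenyl member's barrier less the 4-nitrophenyl member's, the gap is +1.5 kcal/mol in the gas phase and +1.9 kcal/mol in the conductor-like model of acetonitrile, a move of 0.4 kcal/mol.

With 41 pairs of 49 reactions of this class counted, barriers move by 0.4 kcal/mol in the median, gaps by 0.3 kcal/mol, each taken without its sign; in eight of ten pairs the gap moves by 0.5 kcal/mol at most; where the gap is called in the gas phase, in 23 pairs, the order holds in the conductor-like model of acetonitrile in 22, turns in none and is too close to call in 1; this pair is one of those counted.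

If a further pair of this class is in question, the gap in the conductor-like model of acetonitrile is usually found within 0.5 kcal/mol of the gap in the gas phase; a single barrier moves further, though by less than twice as much: 0.4 kcal/mol in the median against 0.3 kcal/mol; the 0.5 kcal/mol comes from the spread of the gaps' moves and says nothing of the error of the continuum model.

The gap of this pair moves by 0.4 kcal/mol, which lies within the 0.5 kcal/mol that covers eight cases of ten; the pair's order holds: the 4-nitrophenyl member has the lower barrier in the gas phase and in the conductor-like model of acetonitrile.

How often such an estimate holds was counted on some computed cases of the class; for further cases it may hold less often.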